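In `Cl[C:3]#[N+:8][O-:5].CS[CH:7]=[CH2:4]>>CS[C@H:7]1[C:3](Cl)=[N:8][O:5][CH2:4]1`, C3 carries a chlorine, C7 carries a methylthio group and one hydrogen, and C4 is a methylene end with two hydrogens.

The step drawn here, read from left to right, is a 1,3-dipolar cycloaddition of a nitrile oxide to an alkene.

The dipole partner is chloronitrile oxide, a chain of C3, N8 and O5 with a triple bond between C3 and N8, a plus charge on N8 and a minus charge on O5. The alkene partner is methyl vinyl sulfide, with its double bond between C7 and C4. The product is one neutral molecule, an isoxazoline, whose five-membered ring runs C7, C3, N8, O5, C4. Two new bonds close that ring: C3-C7 forms between the two carbons, and O5-C4 forms between the oxygen and the methylene end. C7-C4 drops to a single bond, and C3-N8 drops to a double bond. As drawn, no bond breaks outright. C7 is drawn as a stereocentre in the product.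

A reaction energy is the difference between the separate, relaxed molecules of the two sides; the energies are electronic, in the gas phase; one set of geometries, optimised at B3LYP-D3(BJ)/def2-SVP, serves both levels. This step's reaction energy reads -44.8 kcal/mol at B3LYP/def2-SVP and -51.8 kcal/mol at B3LYP-D3(BJ)/def2-SVP: a shift of -7.0 kcal/mol. Within the class, over 1,539 counted steps, shifts run from -8.8 kcal/mol to -5.9 kcal/mol in eight cases of ten, with a median of -7.3 kcal/mol; this step is among those counted and lies inside that span. As to a further step of the class, the estimate of the reaction energy at B3LYP-D3(BJ)/def2-SVP is the value at B3LYP/def2-SVP less 7.3 kcal/mol, with a margin of 1.5 kcal/mol, that span's farthest reach from its median; the margin tells how well the one level can stand in for the other in this class, not how accurate either is. On this step: -44.8 kcal/mol less 7.3 kcal/mol gives -52.1 kcal/mol; the calculation at B3LYP-D3(BJ)/def2-SVP has -51.8 kcal/mol, a gap of 0.3 kcal/mol, inside the margin.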